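Let us put the two partners on the board and read them as drawn. One is `[NH2+:1]=[CH-:6]`: a carbon, C6, carrying one hydrogen and a formal negative charge, doubly bonded to a nitrogen, N1, that carries two hydrogens and a formal positive charge. H1 is one of those two hydrogens. The other partner is `CC(N)[C:9]#[CH:4]`, a terminal alkyne. C4 is the end of the triple bond that bears a hydrogen. C9 is the inner carbon, and its neighbour is a carbon holding a methyl group and an amino group.

Now the product, `[H]/[N:1]=[CH:6]/[CH:4]=[CH:9]/C(C)N`. C6 is joined to C4, so C6-C4 is a new bond. The former H1 sits on C9, so C9-H1 forms as well, and N1-H1 breaks. The nitrogen keeps its other hydrogen and its double bond to C6, and the formal charges are gone. C9-C4, drawn triple in the alkyne, drops to a double bond in the product. What we end up with is an open chain running from N1 through C6 and C4 to C9, with the amine-bearing carbon still attached at C9.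

What do we want to know? Where along the path does the transition state lie, and how high is it? Where do the three changing contacts stand at that point? And does the hydrogen leave N1 and arrive at C9 in one motion, or in two separate events?

Two conventions, so that we all read the numbers the same way. On the energies, barriers are counted from the complex of the two partners; unless something else is named they are given in electronic energy, in the gas phase, at B3LYP-D3(BJ)/def2-SVP. On the bonds, the bond orders are of Wiberg's kind, in the IAO basis.

We walk from the reactant end and stop at the top of the profile. The things to look at there are the distance between the two carbons that are to be joined, and the position of H1 between its old partner and its new one. In the calculation, at 30% of the stretch of the path in which the bonds change the electronic energy at B3LYP-D3(BJ)/def2-SVP in the gas phase is 14.3 kcal/mol above the complex of the two partners, with C6-C4 at 2.16 Å (bond order 0.37), C9-H1 at 1.79 Å (0.15), N1-H1 at 1.09 Å (0.71). The climb to this point is a barrier in electronic energy above the complex of the two partners at B3LYP-D3(BJ)/def2-SVP in the gas phase that comes to 14.3 kcal/mol. A single-point energy on the same geometries gives a barrier in electronic energy above the complex of the two partners at ωB97M-V/def2-TZVP//B3LYP-D3(BJ)/def2-SVP in the gas phase that comes to 18.1 kcal/mol.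

That leaves the question of the hydrogen. It has one bond to give up and one to make, and we can ask of the whole path how these two changes are timed relative to each other. The computed bond orders say that along the path N1-H1 and C9-H1 change together.

Now we move on past the top toward the product end and look at the same three contacts again. The questions are where H1 has settled and what the carbon-carbon distance has become. On that side of the path, at 75% of the stretch of the path in which the bonds change the electronic energy at B3LYP-D3(BJ)/def2-SVP in the gas phase is 38.5 kcal/mol below the complex of the two partners, with C6-C4 at 1.70 Å (bond order 0.94), C9-H1 at 1.11 Å (0.82), N1-H1 at 1.79 Å (0.08).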